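Look at what surrounds the reacting atoms in `[c:6]1c(OC[CH:7]=[CH2:1])cc(c(O[C@H]2[C@@H]([C@H]([C@H](O)[C@H](O2)CO)O)O)c1O[C@@H]1O[C@H](CO)[C@@H](O)[C@@H]([C@H]1O)O)/C=C/c1ccc(O)cc1>>[CH:7]1[CH2:1][c:6]2c(OC1)cc(c(O[C@H]1[C@H](O)[C@H]([C@@H]([C@H](O1)CO)O)O)c2O[C@H]1[C@H](O)[C@H]([C@@H]([C@@H](CO)O1)O)O)/C=C/c1ccc(O)cc1`. C6 is the radical carbon of the benzene ring. One ring neighbour of C6 bears the allyloxy group, and the other bears a sugar bound through oxygen. Next to that carbon stands a second carbon with a sugar on oxygen, and beyond it a carbon with the styryl group. In the allyl group, C7 is the inner alkene carbon, joined to the methylene on oxygen, and C1 is the terminal methylene.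

This is a six-membered ring closure by an aryl radical on an allyl group.

Which bonds change? C1-C6 forms, and C1-C7 becomes single. The drawing shows no bond broken. In the product, C1 links C6 to C7, and C7 is the radical centre, inside the new ring.

How close do C1 and C6 stand at the transition state? The computation finds C1-C6 at 2.31 Å in the transition state, against C1-C6 measuring 1.51 Å at the product end of the path.

And how long is the alkene bond across the three structures? The optimised structures show C1-C7 of length 1.33 Å at the start of the path, C1-C7 measuring 1.35 Å in the transition structure and C1-C7 measuring 1.48 Å at the path's end.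

How high is the barrier? For the energies, gas-phase free energy (Grimme's treatment of low modes, 298 K, 1 atm) is meant, counted from the reactant-side minimum. The source of both geometries and energies is OrbMol v2 (a neural network potential). The ring closure has a barrier that comes to 7.2 kcal/mol. The path was followed from one starting conformer.

How do the two sides compare in energy? The computed step has a reaction energy that comes to -33.7 kcal/mol from start to end of the path. The potential was fitted to ωB97M-V with def2-TZVPD.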